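`O=S(=O)(c1ccccc1)[CH:1]=[N+:5]=[N-:7].c1coc([C:6]#[CH:4])n1`

The ring of reacting atoms at the saddle point has five members, C1, N5, N7, C6 and C4, and I write the step down to read it: `O=S(=O)(c1ccccc1)[CH:1]=[N+:5]=[N-:7].c1coc([C:6]#[CH:4])n1>>O=S(=O)(c1ccccc1)[C@@H:1]1[N:5]=[N:7][C:6](c2ncco2)=[CH:4]1`.

The step drawn here, read from left to right, is a 1,3-dipolar cycloaddition of a diazo compound to an alkyne.

I read the left side. The diazo carbon C1 carries the phenylsulfonyl group and a hydrogen. It is joined to N5, and N5 to the end nitrogen N7. In the other molecule C6 carries the oxazole ring, and C4 is the terminal alkyne carbon. I read the right side. Two bonds form: C1-C4 and N7-C6. C1-N5 drops to a single bond. C4-C6 is drawn triple on the left and double on the right. That settles the drawing.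

Now the energies. I fix the structures: the saddle point and the minima on both sides were optimised at B3LYP-D3(BJ)/def2-SVP. Every other level is a single-point energy on those structures. Barriers are counted from the separated molecules; unless something else is named they are given in electronic energy, in the gas phase, at B3LYP-D3(BJ)/def2-SVP.

Two questions are open for me. What does each other level do to the barrier of this one step? What height does each level then give?

I take the shifts now. I begin with the level that keeps the name of the geometry's functional and changes the basis set. Going from B3LYP-D3(BJ)/def2-SVP to B3LYP-D3(BJ)/def2-TZVP//B3LYP-D3(BJ)/def2-SVP, in electronic energy in the gas phase, raises the barrier, counted from the separated molecules, by 4.4 kcal/mol.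

Next comes the level that keeps the basis set and carries another functional's name. Going from B3LYP-D3(BJ)/def2-SVP to PBE0-D3(BJ)/def2-SVP//B3LYP-D3(BJ)/def2-SVP, in electronic energy in the gas phase, moves the barrier, counted from the separated molecules, by 0.1 kcal/mol, which counts as about the same.

The last level differs in both names. Going from B3LYP-D3(BJ)/def2-SVP to ωB97X-D/6-311+G(d,p)//B3LYP-D3(BJ)/def2-SVP, in electronic energy in the gas phase, raises the barrier, counted from the separated molecules, by 5.2 kcal/mol.

Now the heights themselves, in the same order. The barrier in electronic energy above the separated molecules in the gas phase, always with the saddle point and the minima on both sides as optimised at B3LYP-D3(BJ)/def2-SVP, comes to 8.3 kcal/mol at B3LYP-D3(BJ)/def2-SVP, 12.8 kcal/mol at B3LYP-D3(BJ)/def2-TZVP, 8.4 kcal/mol at PBE0-D3(BJ)/def2-SVP and 13.5 kcal/mol at ωB97X-D/6-311+G(d,p).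

I still owe the other end of the step, the two molecules against the ring on the right. I start with a reaction energy in electronic energy between the separate, relaxed molecules of the two sides at B3LYP-D3(BJ)/def2-SVP in the gas phase that comes to -59.5 kcal/mol. Beside it I set a reaction energy in electronic energy between the separate, relaxed molecules of the two sides at B3LYP-D3(BJ)/def2-TZVP//B3LYP-D3(BJ)/def2-SVP in the gas phase that comes to -51.9 kcal/mol. The next entry is a reaction energy in electronic energy between the separate, relaxed molecules of the two sides at PBE0-D3(BJ)/def2-SVP//B3LYP-D3(BJ)/def2-SVP in the gas phase that comes to -67.7 kcal/mol. I close with a reaction energy in electronic energy between the separate, relaxed molecules of the two sides at ωB97X-D/6-311+G(d,p)//B3LYP-D3(BJ)/def2-SVP in the gas phase that comes to -61.0 kcal/mol.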